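`C/[N+:9]([CH2-:8])=[CH:6]/C#N.N#C[C:1]#[CH:2]`

Question: what does replacing the cyano group on C1 of the alkyne by a methyl group do to the barrier and to the transition state of this cycloaddition?

Common to both reactions is the ylide `[CH2-:8]/[N+:9](C)=[CH:6]\C#N`, which bears a formal negative charge on the methylene carbon C8, a formal positive charge on N9 and a cyano group on C6. Common too is the set of bonds that change. C6-C1 forms, C8-C2 forms, and the product as drawn is a five-membered ring that holds N9. The terminal alkyne carbon C2 carries a hydrogen in both cases.

The one change is the group on C1. In the cyano member the alkyne is `C#CC#N`, and the whole reaction is `C/[N+:9]([CH2-:8])=[CH:6]/C#N.N#C[C:1]#[CH:2]>>C[N:9]1[CH2:8][CH:2]=[C:1](C#N)[C@H:6]1C#N`. In the methyl member the alkyne is `[CH:2]#[C:1]C`, and the product is `C[C:1]1=[CH:2][CH2:8][N:9](C)[C@H:6]1C#N`. The varied group stands directly on an atom that gains a bond, namely C1, and one atom away from C2.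

Three things are open. How high is each barrier? How long are the two new bonds at each saddle point, and how evenly do they change? Where does each step end?

As a convention, energies are given in electronic energy at ωB97M-V/def2-TZVP//B3LYP-D3(BJ)/def2-SVP in the gas phase, unless something else is named, and a barrier is counted from the separated molecules. For the barriers, the calculation finds that from the cyano member to the methyl member the barrier in electronic energy above the separated molecules at ωB97M-V/def2-TZVP//B3LYP-D3(BJ)/def2-SVP in the gas phase goes up by 4.4 kcal/mol, from 0.2 kcal/mol to 4.6 kcal/mol.

Now the transition states, bond by bond. The group stands on C1. The bond to ask about at once is C6-C1. In the optimised structures C6-C1 at the transition state of the cyano member, 2.70 Å, is longer than that bond at the transition state of the methyl member, 2.59 Å. The other new bond ends at C2, the neighbour of the varied position, and here C8-C2 at the transition state of the cyano member, 2.33 Å, is longer than that bond at the transition state of the methyl member, 2.28 Å.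

Within each member the two distances can be set side by side. In the cyano case C6-C1 at the transition state of the cyano member, 2.70 Å, is longer than C8-C2, 2.33 Å. In the methyl case C6-C1 at the transition state of the methyl member, 2.59 Å, is longer than C8-C2, 2.28 Å.

How far have the new bonds come? For this, bond orders are Wiberg bond orders in the IAO basis, at B3LYP-D3(BJ)/def2-SVP. By that count the mean share of their change in bond order that the two forming bonds have made at the transition state of the methyl member, 23%, is larger than that at the transition state of the cyano member, 17%. On the position along the path, the transition state is early in both members. How evenly do the bonds change? The analysis has it that the synchronicity at the transition state of the methyl member, 0.81, is larger than that at the transition state of the cyano member, 0.68.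

Where does each step end? At the product side the reaction energy in electronic energy between the separate, relaxed molecules of the two sides at ωB97M-V/def2-TZVP//B3LYP-D3(BJ)/def2-SVP in the gas phase for the cyano member, -78.1 kcal/mol, is lower than that for the methyl member, -76.0 kcal/mol.

The same comparison can be made with the energies of the geometry optimisation itself: the barrier in electronic energy above the separated molecules at B3LYP-D3(BJ)/def2-SVP in the gas phase for the methyl member, 1.9 kcal/mol, is higher than that for the cyano member, -3.2 kcal/mol.

Which C6-C1 distance at the transition state goes with which barrier in this pair?

In this pair the lower barrier in electronic energy above the separated molecules at ωB97M-V/def2-TZVP//B3LYP-D3(BJ)/def2-SVP in the gas phase goes with the longer C6-C1 distance at the transition state.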